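The first reaction is `C=[C:5](N)[C:13](=[O:9])[CH:6]=[C:3](N)N>>C=[C:5](N)[C:3](N)(N)[CH:6]=[C:13]=[O:9]`. Five of its atoms carry labels. C13 is the carbonyl carbon of a ketone, and O9 is the oxygen doubly bonded to it. C5 is one of the two carbons attached to C13: it bears an amino group and is doubly bonded to an unlabelled methylene end. C6 is the other carbon attached to C13; it bears one hydrogen and is doubly bonded to C3. C3 stands at the far end of the chain and bears two amino groups.

The second reaction is `C[C:1](C)=[CH2:11].C[C:2](N)=[O:4]>>C[C:2]1(N)[O:4][CH2:11][C:1]1(C)C`. Four atoms carry labels here, spread over two molecules. C1 is the alkene carbon that bears two methyl groups, and C11 is the methylene carbon doubly bonded to it. C2 is the carbonyl carbon of an amide, and it bears a methyl group and an amino group. O4 is the oxygen doubly bonded to C2.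

Now the bonds of the ketone. The new bond C3-C5 forms and C13-C5 breaks. In the same step, C13-C6 rises to a double bond and C3-C6 drops to a single bond. The carbon C5, with its amino group and its methylene end, has changed its point of attachment, from C13 to C3. C13-O9 is drawn as a double bond on both sides of the arrow.

The product keeps every atom of the reactant, now in a new arrangement. Read along the carbons, the reactant runs from the methylene end through C5, C13 and C6 to C3. The product runs from the methylene end through C5, C3 and C6 to C13. The skeleton is an unbranched chain of five carbons on both sides, and C3 and C13 have traded places in it. What is new is a ketene at the end of the chain, with C6 doubly bonded to C13 and C13 doubly bonded to O9. Also new is C3 with four single bonds, two to nitrogen and two to carbon. The ketone is gone. Three double bonds stand on each side of the arrow, and all three amino groups stay on the carbons that bore them.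

Now the bonds of the alkene and the amide. Two new bonds form between the molecules, C2-C1 and O4-C11. C1-C11 drops to a single bond, and C2-O4 drops to a single bond. Nothing breaks in the drawing: every bond of the two molecules is still there in the product.

The product is one molecule with a four-membered ring, an oxetane. Going round it, one passes from O4 to C11, on to C1, on to C2 and back to O4. The ring holds one oxygen and three carbons. C1 keeps its two methyl groups, and C2 keeps its methyl group and its amino group. Two double bonds go in and none comes out, and the carbonyl group of the amide has become an ether oxygen in a ring, with an amino group on the neighbouring ring carbon.

Set side by side, the two reactions have some things in common. Each starts from a carbonyl group and a carbon-carbon double bond, each carries amino groups, and in each a new carbon-carbon bond forms at a carbonyl group's neighbourhood. At the transition state each has a ring of four atoms. In the ketone that ring takes in four of the five labelled atoms, and a changing bond lies outside it. In the alkene and amide it takes in all the labelled atoms.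

They part in other ways. The ketone loses a carbon-carbon bond and ends as an open chain. The alkene and the amide lose no bond and end in a ring. The ketone's carbonyl oxygen stays on its carbon, while the amide's oxygen gains a second carbon neighbour.

Counting what enters the two drawings gives a plain contrast: two molecules go into the second reaction, one into the first reaction; in neither is a hydrogen among the atoms whose bonds form or break.

The level is ωB97M-V/def2-TZVP on geometries from B3LYP-D3(BJ)/def2-SVP in the gas phase throughout; the first reaction's barriers are counted from the minimum at the reactant end of the path, the second's from the separated molecules. Temperature 298.15 K; zero-point and thermal terms from a frequency calculation at B3LYP-D3(BJ)/def2-SVP.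

From electronic energy to free energy, the first reaction's barrier in kcal/mol reads 65.4 (electronic energy), 62.9 (zero-point energy added), 63.0 (enthalpy), 63.1 (free energy, harmonic, 1 atm), 62.9 (free energy, low modes after Grimme, 1 M).

The second reaction's barrier in kcal/mol: electronic energy 65.3; with zero-point energy 66.2; enthalpy 65.2; free energy (harmonic, 1 atm) 79.7; free energy (low modes after Grimme, 1 M) 77.4.

The alkene and the amide start apart, and the ketone starts alone.

From 1 atm to 1 M: the second reaction's free-energy barrier, in which two molecules become one saddle point, falls by 1.9 kcal/mol at 298.15 K (RT ln 24.46); the first reaction's, in which one species goes in, stays as it is. The low modes' treatment after Grimme moves the first reaction's barrier by -0.2 and the second's by -0.4 kcal/mol in the last step, apart from the standard state.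

For the ketone that rearranges and the pair that adds, adding zero-point energy moves the first reaction's barrier by -2.5 and the second reaction's by +0.9 kcal/mol: the first reaction's step is the lower by 3.4 kcal/mol.

Set the ketene-forming reaction next to the oxetane-forming one, and the two barriers, within 1.0 kcal/mol of each other in electronic energy, lie 14.5 kcal/mol apart in free energy (low modes after Grimme, 1 M), the second reaction's the higher.

The ketene comes from one molecule and the oxetane from two.

Counted as the first reaction's barrier less the second's, the gap goes from +0.1 kcal/mol in electronic energy to -14.5 kcal/mol in free energy (low modes after Grimme, 1 M); of this change by -14.6 kcal/mol, zero-point energy gives -3.4, the step to enthalpy +1.1, the step to free energy -14.4 and the last step +2.1 kcal/mol.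

Of the four steps the step to free energy moves the gap most; the parts of the step to free energy and of the last step have opposite signs.

With the ketone on one side and the alkene and amide on the other, going from enthalpy to free energy (harmonic, 1 atm) moves the second reaction's barrier by +14.5 and the first reaction's by +0.1 kcal/mol: the second reaction's step is the higher by 14.4 kcal/mol.

The ketone is one molecule at the start and still one structure at its saddle point. The first reaction: translation 0.0, rotation +0.1, vibrations 0.0 kcal/mol: together the step of +0.1 kcal/mol from enthalpy to free energy (harmonic, 1 atm).

Alkene and amide are two molecules at the start and one structure at the saddle point, where C2-C1 and O4-C11 form. The second reaction's step from enthalpy to free energy (harmonic, 1 atm), +14.5 kcal/mol, by its parts: +10.7 from translation, +5.6 from rotation, -1.8 kcal/mol from vibrations.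

Read against the drawings, with one molecule going in on one side and two on the other, translation and rotation, the motion of whole molecules, move the second reaction's barrier by +16.3 and the first reaction's by +0.1 kcal/mol: in the second reaction the vibrations give back a part of what the lost motion costs.

In the present pair, the step from enthalpy to free energy is the higher for the reaction from two molecules, as in 100 of 100 pairs of this kind.

Where two molecules must meet, the saddle point has less freedom of motion than the separate molecules; the entropy lost, times the temperature, adds to the free-energy barrier.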